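`O=[C:4]1[CH2:1][C@@:8](c2cc(F)cc(F)c2)(C(F)(F)F)[O:3]1`

The bonds to watch, those made and broken, are C1-C8, O3-C4, C1-C4 and C8-O3 in this reaction: `O=[C:4]1[CH2:1][C@@:8](c2cc(F)cc(F)c2)(C(F)(F)F)[O:3]1>>O=[C:4]=[CH2:1].Fc1cc(F)cc([C:8](C(F)(F)F)=[O:3])c1`. As drawn, from left to right, this step is a [2+2] cycloreversion of a beta-lactone to a ketene and a carbonyl compound. What do you have on the left? A single molecule, built around a four-membered ring of C1, C4, O3 and C8. Start at C4: this is a carbonyl carbon, with an oxygen outside the ring held by a double bond, and it is joined to C1 and to the ring oxygen O3. The ring is a cyclic ester. C1 is a methylene carbon with two hydrogens, linked to C4 and to C8. And C8? It has no hydrogen: it bears O3, C1, a trifluoromethyl group and a phenyl ring with a fluorine atom at each of its two meta positions. These four groups are all different, and C8 is a stereocentre as drawn.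

What has to happen to the ring? Two ring bonds break, C1-C8 and O3-C4, and you can check that these two share no atom. The other two ring bonds, C1-C4 and C8-O3, remain, and each rises to a double bond. Does any bond form between atoms that were apart? None does. The bonds from C8 to the trifluoromethyl group and the phenyl ring remain as drawn, and the double bond from C4 to its outer oxygen remains too.

What stands on the right? Two separate molecules. In the ketene, C4 now bears two double bonds, one to its oxygen and one to C1, the methylene end. In the ketone, C8 now bears a double bond to O3 and is a stereocentre no longer.

In this class one molecule passes through the saddle point; level, geometries and harmonic frequencies: B3LYP-D3(BJ)/def2-SVP; an ideal gas, 298.15 K, 1 atm; barriers count from the reactant at its lowest located minimum. A Gibbs free energy of activation adds to the electronic barrier the changes in zero-point energy, thermal enthalpy and, times minus the temperature, entropy. A correction of -3.1 kcal/mol leads from 53.1 kcal/mol in electronic energy to 50.0 kcal/mol in free energy. By itself the entropy term is -0.7 kcal/mol: on one molecule's way to the saddle point, translation and nearly all rotation stay as they were. Over 166 counted reactions of the class: a median of -3.4 kcal/mol, -4.2 kcal/mol to -2.7 kcal/mol for four in five; here it lies inside that range. Taking 3.4 kcal/mol off the electronic barrier of each of these reactions gave the one in free energy to within 0.8 kcal/mol in at least four cases in five: the margin to keep. For this reaction the median correction gives 49.7 kcal/mol, the computed barrier 50.0 kcal/mol: a gap of 0.3 kcal/mol, inside the margin.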